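`C/[CH:9]=[N+:3](/C)[O-:2].c1coc(C[C:5]#[CH:4])n1`

Bonds C9-C5 and O2-C4 are the ones to look for in `C/[CH:9]=[N+:3](/C)[O-:2].c1coc(C[C:5]#[CH:4])n1>>C[C@H:9]1[N:3](C)[O:2][CH:4]=[C:5]1Cc1ncco1`.

As drawn, from left to right, this step is a 1,3-dipolar cycloaddition of a nitrone to an alkyne.

What are the two molecules on the left? One is the nitrone, in which C9 is double-bonded to N3, N3 bears the formal positive charge and O2 bears the formal negative charge. The other is the alkyne, with C5 triply bonded to the terminal carbon C4.

What stands on the right? One neutral molecule, built on a five-membered ring. Round that ring from C9 come N3, O2, C4 and C5.

Which bonds are new, and which are gone? C9-C5 and O2-C4 form, and no bond breaks. C9-N3 drops to a single bond, and C5-C4 drops to a double bond. The formal charges on N3 and O2 are gone from the product.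

What sits at the reacting atoms? C9 carries a methyl group and a hydrogen, and in the product it is a stereocentre, drawn as one configuration. N3 carries a methyl group. C4 carries a hydrogen. C5 carries a methylene group, which links it to the oxazole ring at the carbon between that ring's oxygen and nitrogen.

In this class two molecules become one; for both reaction energies the reactant side's energy is taken off the product side's: a difference between the separate, relaxed molecules of the two sides; the level is B3LYP-D3(BJ)/def2-SVP in the gas phase, for geometries and harmonic frequencies too.

For this step the calculation gives a reaction energy of -50.3 kcal/mol in electronic energy and of -45.9 kcal/mol with zero-point energy: its correction is +4.4 kcal/mol.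

Zero-point energy is what vibrations hold even at absolute zero; where two molecules join, part of their translation and rotation turns into new vibrations, which add to the product side's zero-point energy.

For the 22,029 computed steps of whatever class in which two molecules become one, the largest with 28 non-hydrogen atoms, around a median of +4.5 kcal/mol, four in five of the corrections lie from +3.4 kcal/mol to +5.6 kcal/mol; so a step of no known class is estimated by its electronic reaction energy plus 4.5 kcal/mol, with 1.1 kcal/mol as the margin. That margin comes from the classes counted, most of them cycloadditions, and holds less often outside them.

In this class by itself 424 steps are counted: a median correction of +3.9 kcal/mol, with four in five from +3.3 kcal/mol to +4.3 kcal/mol; the step told here stands over that range.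

The reaction energy with zero-point energy of a further step of this class is estimated by its electronic reaction energy plus 3.9 kcal/mol, the margin being 0.6 kcal/mol (how far that range reaches from its median); such a margin covers the correction alone and says nothing of how accurate either reaction energy is.

Worked on this step, the rule by the count of molecules gives -45.8 kcal/mol; computed: -45.9 kcal/mol; 0.1 kcal/mol apart, inside the count's margin of 1.1 kcal/mol.

The class's rule, worked likewise: -50.3 kcal/mol plus 3.9 kcal/mol gives -46.4 kcal/mol, 0.5 kcal/mol from the computed -45.9 kcal/mol, inside the class's margin of 0.6 kcal/mol; on this step the rule by the count of molecules is the closer of the two; since the class's margin is the longer side of the class's range, a step beyond the end nearer the median can still lie inside that margin.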